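Whoever forecasts this step sees the drawn structures and the list of bonds that change, and sees no energy, no length and no bond order. The step as drawn is `C/[CH:2]=[CH:1]\[C:7](=O)[CH:4](C)O>>C[CH:2]([CH:1]=[C:7]=O)[CH:4](C)O`. What can be read from that line? C7 is the carbonyl carbon. It is bonded to C1 and to C4, and C4 bears a methyl group and a hydroxyl group. C1 is double-bonded to C2, and C2 carries a methyl group. Across the arrow, C4-C2 forms and C4-C7 breaks. C1-C2 drops to a single bond and C7-C1 rises to a double bond, so C7 sits between C1 and the oxygen in a ketene. At the transition state the reacting atoms form a ring of four atoms. What stays hidden is the height of the saddle point, the length of the partial bonds there and the place of that point on the path.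

The forecaster reasoned that a saturated carbon shifting across a three-atom frame had no low-lying orbital-allowed pathway. It reasoned that the transition state would be diradicaloid. The forecaster judged that C4, a secondary carbon, would bear partial radical character more easily than a bare methyl group. It argued that a ketene lay above a conjugated enone in energy, and that the step would therefore run uphill. The forecaster concluded that the transition state would be late. The forecaster pictured C4 roughly midway between C2 and C7 on two long and weak partial bonds. The forming C4-C2 bond should be slightly shorter than the breaking C4-C7 bond, given that late character. From the forbidden-type shift, the secondary carbon and the uphill profile the forecaster inferred one figure for the barrier.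

Before any height can be stated, its footing has to be fixed: unless something else is named, an energy here is an electronic energy at M06-2X/def2-TZVP on geometries from B3LYP-D3(BJ)/def2-SVP in the gas phase, and a barrier is counted from the minimum at the reactant end of the path. How high is the saddle point, then, and how much hangs on the method? Keeping the structures of the saddle point and of the minima on both sides as B3LYP-D3(BJ)/def2-SVP gave them, the barrier in electronic energy above the minimum at the reactant end of the path in the gas phase is 84.7 kcal/mol at B3LYP-D3(BJ)/def2-SVP, 91.1 kcal/mol at ωB97M-V/def2-TZVP and 90.9 kcal/mol at M06-2X/def2-TZVP. The blind forecast of 60.0 kcal/mol for the barrier in electronic energy above the minimum at the reactant end of the path at M06-2X/def2-TZVP//B3LYP-D3(BJ)/def2-SVP in the gas phase came out 30.9 kcal/mol too low. And what separates the two ends of the path? The step comes with a 2.5 kcal/mol reaction energy in electronic energy between the minima at the two ends of the path at M06-2X/def2-TZVP//B3LYP-D3(BJ)/def2-SVP in the gas phase.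

Energies give no geometry, so the next thing to ask for is the position of C4 at the saddle point. The breaking bond enters with a C4-C7 distance of 1.54 Å at the reactant end of the path and stands at a C4-C7 distance of 2.16 Å at the transition state. The forecast of 2.25 Å for C4-C7 came out 0.09 Å too long, which counts as a hit. On the forming side the path ends with a C4-C2 distance of 1.54 Å at the product end of the path, against a C4-C2 distance of 2.47 Å at the transition state. The forecast of 2.15 Å for C4-C2 came out 0.32 Å too short. Set side by side, C4-C2 at the transition state, 2.47 Å, is longer than C4-C7, 2.16 Å.

How much bonding do such distances still carry? A definition comes first: bond orders are Wiberg bond orders in the IAO basis and charges are IAO charges, at B3LYP-D3(BJ)/def2-SVP. The saddle point has C4-C2 with a bond order of 0.28 at the transition state and C4-C7 with a bond order of 0.40. Within the frame it has C7-C1 with a bond order of 1.50 and C1-C2 with a bond order of 1.25. What do the carbons carry? The migrating carbon shows 0.08 e on C4 at the reactant end of the path and 0.02 e on C4 at the transition state. The receiving carbon shows -0.08 e on C2 at the reactant end of the path and 0.01 e on C2 at the transition state. The carbonyl carbon shows 0.34 e on C7 at the reactant end of the path and 0.34 e on C7 at the transition state.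

Is there any intermediate stage to reckon with? Along the path the bonds change in one stage. How far have the bonds come at the saddle point? C4-C2 has covered 28% of the way to its product bond order at the transition state, and C4-C7 has covered 58% of the way to its product bond order. The two forming and breaking bonds have made 43% of their change in bond order on average. As for the position of the saddle point on the path, the blind forecast that the transition state would be late does not hold: the saddle point is central.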